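`Cl[C:2]1=[C:3](c2cccnc2)[C@H:7]2CC[C@@H:6]1[C:8]2=[O:9]`

What happens to the bonds around the carbonyl bridge of this ketone when it gives up carbon monoxide, and how high is the barrier for that step?

Start with the step as drawn, and keep your eye on the groups around the carbonyl carbon C8: `Cl[C:2]1=[C:3](c2cccnc2)[C@H:7]2CC[C@@H:6]1[C:8]2=[O:9]>>[O+:9]#[C-:8].Cl[C:2]1=[CH:6]CC[CH:7]=[C:3]1c1cccnc1`. As drawn, from left to right, this step is a cheletropic loss of carbon monoxide from a cyclic ketone to a diene.

The reactant is a bridged bicyclic ketone with seven ring carbons. C8 carries the oxygen O9 and has two carbon neighbours, the bridgeheads C6 and C7. Each bridgehead bears one hydrogen and a methylene group, and the two methylene groups are bonded to each other as a two-carbon bridge. The remaining bridge is the double bond between C2 and C3. C2 is joined to C6 and carries a chlorine atom. C3 is joined to C7 and carries a pyridine ring, bonded through the ring carbon that has one carbon between it and the nitrogen.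

Two bonds break, C6-C8 and C7-C8, and both belong to the same carbon. C8 leaves with O9 as carbon monoxide, drawn with a triple bond between the two atoms, a negative formal charge on C8 and a positive one on O9. In the six-membered ring that remains, C6-C2 rises to a double bond, C3-C7 rises to a double bond, and C2-C3 drops to a single bond. The diene product is a cyclohexadiene in which C6 and C7 are alkene carbons with one hydrogen each.

The barriers told here are electronic energies, all at B3LYP-D3(BJ)/def2-SVP; a solvent model enters by single points alone, on the geometries optimised in the gas phase; the zero of every barrier is the reactant at its lowest located minimum. In the gas phase this step's barrier is 36.6 kcal/mol; in a conductor-like polarizable continuum model of acetonitrile it is 37.6 kcal/mol; the shift with the change of medium is +1.0 kcal/mol. Among the steps counted for the class, 453 in all, eight of ten shifts lie from +1.0 kcal/mol to +2.4 kcal/mol, around a median of +1.9 kcal/mol; this step, itself counted, lies at the lower edge of that span. If a further step of this class is in question, add 1.9 kcal/mol to its barrier in the gas phase to estimate the one in the conductor-like model of acetonitrile; the margin that goes with the estimate is 0.9 kcal/mol (so far does the span reach from its median); that margin is on the change of medium alone. Worked through for this step, 36.6 kcal/mol plus 1.9 kcal/mol equals 38.5 kcal/mol; the barrier computed in the conductor-like model of acetonitrile is 37.6 kcal/mol; the gap, 0.9 kcal/mol, lies inside the margin; had nothing been added, 1.0 kcal/mol would lie between the two.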